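`O=[C:4]([CH:2]=[N+:1]=[N-:9])[CH2:3]CF>>[N:9]#[N:1].O=[C:4]=[CH:2][CH2:3]CF` `O=[C:4]([CH:2]=[N+:1]=[N-:9])[CH2:3]CC(F)F>>[N:9]#[N:1].O=[C:4]=[CH:2][CH2:3]CC(F)F`

The two reactions shown share their class: either one, taken from left to right as drawn, is a Wolff rearrangement.

The fluoro member and the difluoromethyl member share every labelled atom and every bond change. The left-hand side of each is a single molecule, a diazo ketone: the carbonyl carbon C4 is bonded to C2, which carries the nitrogen pair N1 and N9, and on its other side to the methylene carbon C3. The right-hand side of each is two molecules: dinitrogen, built from N1 and N9, and a ketene whose carbonyl carbon is C4.

One bond is new on the right-hand side: C3-C2 forms. Two are gone: C3-C4 breaks and C2-N1 breaks. C4-C2 is drawn single on the left-hand side and double on the right-hand side, while N1-N9 is drawn double on the left-hand side and triple on the right-hand side.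

One group is changed. On both sides C3 is bonded to an unlabelled methylene carbon, and that carbon bears a fluorine atom in the fluoro member and a difluoromethyl group in the difluoromethyl member. The changed group therefore stands further off on each side: one carbon lies between it and C3.

The same structures, those optimised in the gas phase, are used in both media; only the medium changes; the reaction energies stay electronic and at B3LYP-D3(BJ)/def2-SVP; a reaction energy is, for both members, the difference between the separate, relaxed molecules of the two sides, left-hand side subtracted from right-hand side; two reaction energies within 1.0 kcal/mol of each other are too close to call; otherwise the more negative one is named as the lower.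

The reaction energies in the gas phase are -21.6 kcal/mol (the fluoro member) and -20.0 kcal/mol (the difluoromethyl member): a difference of 1.6 kcal/mol, and the fluoro member lies lower.

In a conductor-like polarizable continuum model of toluene, -20.4 kcal/mol is computed as the reaction energy of the fluoro member, -18.7 kcal/mol as that of the difluoromethyl member, so that the fluoro member lies 1.7 kcal/mol lower.

Run the difluoromethyl member's reaction forwards and the fluoro member's backwards, on paper: the energy of that exchange is the difluoromethyl member's reaction energy less the fluoro member's.

The step from the gas phase to the conductor-like model of toluene changes the reaction energy of the fluoro member by +1.2 kcal/mol and that of the difluoromethyl member by +1.3 kcal/mol; that takes the difference from +1.6 kcal/mol to +1.7 kcal/mol: a change of 0.1 kcal/mol.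

The count for this class covers 135 pairs built from 108 reactions: this change of medium shifts a reaction energy by 1.4 kcal/mol and the difference within a pair by 0.3 kcal/mol, median sizes; in eight pairs out of ten the difference changes by at most 0.6 kcal/mol; for the 63 pairs that can be ranked in the gas phase, the ranking in the conductor-like model of toluene is the same in 58, reversed in none and too close to call in 5; this pair was itself counted.

If the pair is a new one of this class, the difference in the gas phase serves as the estimate in the conductor-like model of toluene, to within 0.6 kcal/mol eight times out of ten; in 58 of the 63 ranked pairs the lower member stays the same; one reaction energy alone shifts by 1.4 kcal/mol in the median, at least double the 0.3 kcal/mol of a difference; the accuracy of the continuum model is not what these counts test.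

Carried over unchanged, this pair's difference would be off by 0.1 kcal/mol, within the 0.6 kcal/mol allowed; and the fluoro member keeps the lower reaction energy from the gas phase to the conductor-like model of toluene.

How often such an estimate holds was counted on some computed cases of the class; for further cases it may hold less often.

With the geometries unchanged, a better level, ωB97M-V/def2-TZVP, gives gas-phase reaction energies of -33.5 kcal/mol for the fluoro member and -32.2 kcal/mol for the difluoromethyl member.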